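`CCC[NH2+:6][BH3-:7].C1C[C:8](=[O:5])C1`

How high is the barrier of this step, when it can be quoted as so many different numbers?

Let us take it patiently, starting from the drawing. One partner is a propyl amine-borane. Its nitrogen, N6, bears the propyl chain and a formal positive charge, and H6 is one of its two hydrogens. Its boron, B7, bears a formal negative charge and three hydrogens, H7 among them. The other partner is a ketone in a four-membered carbon ring. Its carbonyl carbon is C8 and its oxygen is O5.

Here is the step as drawn: `CCC[NH2+:6][BH3-:7].C1C[C:8](=[O:5])C1>>CCC[NH:6][BH2:7].C1C[CH:8]([OH:5])C1`

As drawn, from left to right, this step is a transfer of two hydrogens from an amine borane to a carbonyl group.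

The drawing tells us which bonds must change: B7-H7 and H6-N6 break, H7-C8 and H6-O5 form, and C8-O5 drops to a single bond.

What would one expect from the structures alone? The forecaster reasoned that the pinched carbonyl carbon would accept a hydrogen readily, and that this should lower the barrier. The forecaster thought that both hydrogens must move in concert, and that the strong boron-hydrogen bond would resist. It reasoned that the new oxygen-hydrogen and carbon-hydrogen bonds would outweigh the bonds lost. The nitrogen-boron pi interaction and the relaxing of the small ring should add to that gain.

Before any energy, fix the convention: the setting, unless another is named: electronic energy, ωB97M-V/def2-TZVP//B3LYP-D3(BJ)/def2-SVP, the gas phase, with a barrier measured from the separated molecules.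

The calculation finds a barrier of 7.8 kcal/mol in electronic energy above the separated molecules at ωB97M-V/def2-TZVP//B3LYP-D3(BJ)/def2-SVP in the gas phase.

The blind forecast of 21.0 kcal/mol for the barrier in electronic energy above the separated molecules at ωB97M-V/def2-TZVP//B3LYP-D3(BJ)/def2-SVP in the gas phase turned out 13.2 kcal/mol too high.

Now walk along the kinds of energy, beginning from that bare electronic number. The next rung holds a barrier of 7.7 kcal/mol in electronic energy with zero-point energy above the separated molecules at ωB97M-V/def2-TZVP//B3LYP-D3(BJ)/def2-SVP in the gas phase.

The enthalpy of activation is the heat content of the saddle point minus that of the separated molecules, with their thermal energy included. Its value here is a barrier of 6.7 kcal/mol in enthalpy above the separated molecules at ωB97M-V/def2-TZVP//B3LYP-D3(BJ)/def2-SVP in the gas phase.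

Free energy comes next, and there the calculation reports a barrier of 20.3 kcal/mol in free energy (harmonic, 1 atm) above the separated molecules at ωB97M-V/def2-TZVP//B3LYP-D3(BJ)/def2-SVP in the gas phase.

A different treatment of the low modes gives a barrier of 20.8 kcal/mol in free energy (low modes after Grimme, 1 atm) above the separated molecules at ωB97M-V/def2-TZVP//B3LYP-D3(BJ)/def2-SVP in the gas phase.

The standard state comes last, and the harmonic treatment then offers a barrier of 18.4 kcal/mol in free energy (harmonic, 1 M) above the separated molecules at ωB97M-V/def2-TZVP//B3LYP-D3(BJ)/def2-SVP in the gas phase.

Keeping that standard state, the low-mode treatment offers a barrier of 18.9 kcal/mol in free energy (low modes after Grimme, 1 M) above the separated molecules at ωB97M-V/def2-TZVP//B3LYP-D3(BJ)/def2-SVP in the gas phase.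

Every one of those numbers describes one and the same saddle point, so the honest answer to your question names its kind of energy and its zero.

Now let us see where the step leads.

The path closes with a -10.2 kcal/mol reaction energy in electronic energy between the minima at the two ends of the path at ωB97M-V/def2-TZVP//B3LYP-D3(BJ)/def2-SVP in the gas phase.

The same path carries a -9.7 kcal/mol reaction energy in electronic energy between the minima at the two ends of the path at B3LYP-D3(BJ)/def2-SVP in the gas phase.

The separated molecules show a -17.0 kcal/mol reaction energy in electronic energy between the separate, relaxed molecules of the two sides at ωB97M-V/def2-TZVP//B3LYP-D3(BJ)/def2-SVP in the gas phase.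

The blind forecast of -22.0 kcal/mol for the reaction energy in electronic energy between the separate, relaxed molecules of the two sides at ωB97M-V/def2-TZVP//B3LYP-D3(BJ)/def2-SVP in the gas phase turned out 5.0 kcal/mol too low.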